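Let us begin with what the forecaster could see, and what not. The forecaster sees the structures, the bonds that change, the level and the medium, and it sees no number of the calculation. So we put on the board only what it has, and we take it slowly. Here is the step as drawn: `C/[N+:6]([CH2-:7])=[CH:9]/C.C[C:8]#[C:4]C(F)(F)F>>C[N:6]1[CH2:7][C:4](C(F)(F)F)=[C:8](C)[C@@H:9]1C`.

As drawn, from left to right, this step is a 1,3-dipolar cycloaddition of an azomethine ylide to an alkyne.

Partner A is `[CH2-:7]/[N+:6](C)=[CH:9]\C`, which bears N6, C7 and C9, and partner B is `C[C:8]#[C:4]C(F)(F)F`, which bears C4 and C8.

Let us read the drawing atom by atom. N6 bears a methyl group and the formal plus charge, and C7 is a bare methylene end with the formal minus charge. C9 bears one methyl group and is drawn double-bonded to N6. On the other molecule, C4 bears the trifluoromethyl group and C8 bears a methyl group. C9-C8 and C7-C4 are the new bonds, and they close a five-membered ring of N6, C7, C4, C8 and C9. C8-C4 drops to a double bond, and C9-N6 drops to a single bond. In the product, C9 is a stereocentre carrying its methyl group, and C7 is a ring methylene next to N6.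

Now we follow the forecaster through the same drawing. The forecaster reasoned that partner A would be a high-lying, electron-rich dipole because its ends carry only hydrogen and a methyl group. It thought that the trifluoromethyl group would lower the empty orbital of partner B and, probably mistakenly, that the group would make C4 the more electrophilic carbon, which in such an alkyne is usually the far carbon, here C8. The forecaster concluded that such a pairing should give a small barrier. It also reasoned that a strongly exothermic step should have an early transition state with both forming bonds still long. The forecaster argued that the unsubstituted end C7 should carry more of the negative charge and that C7-C4 should be the more advanced bond. The contact between the two methyl-bearing carbons C9 and C8 was thought to stay farther apart.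

With that on the board, we turn to the calculation, and we start with the energies. The setting, unless another is named: electronic energy, ωB97M-V/def2-TZVP//B3LYP-D3(BJ)/def2-SVP, the gas phase, with a barrier measured from the separated molecules.

The two partners bind before they react, so we write down two heights for the saddle point. The calculation gives a barrier of 2.3 kcal/mol at ωB97M-V/def2-TZVP//B3LYP-D3(BJ)/def2-SVP in the gas phase, in electronic energy, above the complex of the two partners. Beside it goes a barrier of -3.1 kcal/mol at ωB97M-V/def2-TZVP//B3LYP-D3(BJ)/def2-SVP in the gas phase, in electronic energy, above the separated molecules. The blind forecast of 7.0 kcal/mol for the barrier in electronic energy above the separated molecules at ωB97M-V/def2-TZVP//B3LYP-D3(BJ)/def2-SVP in the gas phase came out 10.1 kcal/mol too high. Counted from the separated molecules this barrier is negative: the two first bind to a complex 5.4 kcal/mol below them, and the saddle point still lies below where they started.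

For the whole step, we note a -89.6 kcal/mol reaction energy at ωB97M-V/def2-TZVP//B3LYP-D3(BJ)/def2-SVP in the gas phase, in electronic energy, between the separate, relaxed molecules of the two sides.

Next comes the geometry of the saddle point, one contact at a time. The optimised structure has a C9-C8 distance of 2.60 Å at the transition state. The forecast of 2.45 Å for C9-C8 came out 0.15 Å too short, which counts as a hit. Its partner contact shows a C7-C4 distance of 2.55 Å. The forecast of 2.25 Å for C7-C4 came out 0.30 Å too short. For scale, the finished ring has a C9-C8 distance of 1.52 Å at the product end of the path and a C7-C4 distance of 1.51 Å.

Distances are one view of the saddle point, and the electrons give us another. The charges are IAO charges and the bond orders are of Wiberg's kind, in the IAO basis, at B3LYP-D3(BJ)/def2-SVP. The new contacts carry a C9-C8 bond order of 0.16 at the transition state and a C7-C4 bond order of 0.16. The old framework has a C8-C4 bond order of 2.57, a C9-N6 bond order of 1.34 and a C7-N6 bond order of 1.35.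

How far along the path does this structure stand? The two forming bonds have made 15% of their change in bond order on average. The blind forecast that the transition state would be early holds: this is an early transition state.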